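The forecaster could see the two structures, the bonds that change, the level and the medium. It could see no number from the calculation.

The step as drawn is `[H]/N=[C:7](\C)[N+:9](=[C:3](C)C)[CH-:2]C>>[H]/N=[C:7](\C)[CH:2](C)[N:9]=[C:3](C)C`. In the reactant, N9 bears a positive formal charge and has three neighbours. It holds a double bond to C3, which carries two methyl groups. It holds a single bond to C2, which carries one methyl group and a negative formal charge. Its third neighbour is C7, which carries a methyl group and a doubly bonded nitrogen with its hydrogen. In the product no formal charge remains. C2 now stands between C7 and N9, and N9 keeps its double bond to C3. C2-C7 forms and C7-N9 breaks.

What barrier would the structures alone suggest? The forecaster pictured C7 migrating from N9 to C2 through a three-membered arrangement of these atoms. It reasoned that the low-lying pi system at C7 would accept electron density from C2 on approach. The forecaster inferred that C7 could then stay partly bonded to both neighbours during the shift. That bridging should ease the migration, but the forecaster thought the three-membered geometry would remain awkward. It expected a real barrier all the same, and it settled on one figure for it.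

What would the transition state look like? The forecaster reasoned that a high-energy reactant with separated charges should pass to a much more stable neutral product. It concluded that the transition state would resemble the reactant. The forecaster expected C7-N9 to be stretched moderately and C2-C7 to be still long, and it judged the transition state to be early.

How high is the climb from the reactant? Unless something else is named, an energy here is an electronic energy at ωB97M-V/def2-TZVP on geometries from B3LYP-D3(BJ)/def2-SVP in the gas phase, and a barrier is counted from the minimum at the reactant end of the path. For this step, the barrier in electronic energy above the minimum at the reactant end of the path in the gas phase, always with the saddle point and the minima on both sides as optimised at B3LYP-D3(BJ)/def2-SVP, comes to 21.4 kcal/mol at B3LYP-D3(BJ)/def2-SVP, 20.9 kcal/mol at M06-2X/def2-TZVP and 20.5 kcal/mol at ωB97M-V/def2-TZVP. The blind forecast of 25.0 kcal/mol for the barrier in electronic energy above the minimum at the reactant end of the path at ωB97M-V/def2-TZVP//B3LYP-D3(BJ)/def2-SVP in the gas phase lies 4.5 kcal/mol over the calculated value.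

What separates the two ends of the path? The step as a whole has a reaction energy in electronic energy between the minima at the two ends of the path at ωB97M-V/def2-TZVP//B3LYP-D3(BJ)/def2-SVP in the gas phase that comes to -48.1 kcal/mol.

What are the two distances at the saddle point? The new bond ends at a C2-C7 distance of 1.53 Å at the product end of the path, and the optimised saddle point has a C2-C7 distance of 1.92 Å at the transition state. The forecast of 2.20 Å for C2-C7 is 0.28 Å longer than the calculated value. The breaking bond starts from a C7-N9 distance of 1.46 Å at the reactant end of the path, and the same saddle point has a C7-N9 distance of 1.47 Å at the transition state. The forecast of 1.80 Å for C7-N9 is 0.33 Å longer than the calculated value.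

Which motion carries the system across? The saddle point has a single imaginary frequency of 381i cm-1. Of the stretching of the two forming and breaking bonds in the imaginary mode, C2-C7 makes up 99%.

What do the bonds look like in electronic terms? Charges are IAO charges and bond orders are Wiberg bond orders in the IAO basis, at B3LYP-D3(BJ)/def2-SVP. The saddle point has C2-C7 with a bond order of 0.43 at the transition state and C7-N9 with a bond order of 0.85. The two remaining bonds at N9 appear as C2-N9 with a bond order of 1.03 and C3-N9 with a bond order of 1.46.

How do the charges on the reacting atoms compare between the two points? The calculation assigns a charge of -0.22 e on C2 at the reactant end of the path, next to a charge of -0.15 e on C2 at the transition state. For the migrating carbon there is a charge of 0.28 e on C7 at the reactant end of the path, next to a charge of 0.25 e on C7 at the transition state. The nitrogen has a charge of 0.02 e on N9 at the reactant end of the path, next to a charge of -0.09 e on N9 at the transition state.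

Do the bond changes come in sequence? Along the path the bonds change in one stage, and along the path C2-C7 changes before C7-N9.

Where on the path, then, does the saddle point stand? C2-C7 has covered 45% of the way to its product bond order at the transition state, and C7-N9 has covered 7% of the way to its product bond order. On average the two forming and breaking bonds stand at 26% of their change in bond order. The blind forecast that the transition state would be early holds: the transition state is early.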